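The forecaster reasoned from the two ends of one chain, a fluorine at one end and a trifluoromethyl group at the other. Here is the step as drawn, with labels on the reacting atoms: `FC(F)(F)/[CH:1]=[CH:4]/COC/[CH:2]=[CH:8]/[CH:9]=[CH:6]/F>>FC(F)(F)[C@H:1]1[C@@H:6](F)[CH:9]=[CH:8][C@H:2]2COC[C@@H:4]21`.

The step drawn here, read from left to right, is an intramolecular Diels-Alder reaction.

Read the labels with care. C6 carries the fluorine, and the chain C2, C8, C9, C6 holds a double bond from C2 to C8 and another from C9 to C6. C1 carries the trifluoromethyl group and stands in a double bond to C4. A tether of methylene, oxygen and methylene links C4 to C2. Which bonds must change? C6-C1 and C2-C4 form. C9-C8 rises to a double bond, and C6-C9, C8-C2 and C1-C4 each drop to a single bond. The product has a six-membered carbon ring fused to a five-membered ring that holds the oxygen.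

What can you say with only these drawings in hand? The forecaster argued that the trifluoromethyl group would draw density out of the C1-C4 double bond and leave C4 the more electrophilic carbon. It reasoned that the fluorine on C6 would push density along the chain and make C2 the most nucleophilic carbon. The forecaster expected C2-C4 to join the best donor to the best acceptor, and it thought the short tether would hold those carbons close. To the forecaster, C6-C1 would join two less matched carbons and stay the longer contact.

How high a barrier? The forecaster expected the pull of the trifluoromethyl group to ease the climb. It thought the tether would pay little for a five-membered ring, while the trans arrangement would cost some twisting in the linker. And where on the path would the saddle point sit? The forecaster judged that bonds at those lengths and a pi system only partly broken would put the transition state centrally between reactant and product.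

Now to the calculation, and you begin at the saddle point itself, where the ring fusion is trans. Along the path the bonds change in one stage, and the structure has a single imaginary frequency of 406i cm-1. What moves in that mode? Of the stretching of the two forming bonds in the imaginary mode, C6-C1 makes up 47%; of the stretching of the two forming bonds in the imaginary mode, C2-C4 makes up 53%.

How long are the two contacts? Take the fluorine end of the chain, where the optimised structure has C6-C1 measuring 2.40 Å at the transition state. The forecast of 2.55 Å for C6-C1 is 0.15 Å longer than the calculated value and counts as a hit. Now go to the tether end, where the saddle point shows C2-C4 measuring 2.12 Å. The forecast of 2.15 Å for C2-C4 is 0.03 Å longer than the calculated value and counts as a hit. For comparison, the product carries C6-C1 measuring 1.54 Å at the product end of the path and C2-C4 measuring 1.53 Å.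

Lengths are one measure, and for the second you need a convention: bond orders are Wiberg bond orders in the IAO basis and charges are IAO charges, at B3LYP-D3(BJ)/def2-SVP. The two forming bonds carry a bond order of 0.29 for C6-C1 at the transition state and a bond order of 0.38 for C2-C4. C6-C1 stands at 30% of its change in bond order, and C2-C4 stands at 39% of its change in bond order. The two forming bonds have made 34% of their change in bond order on average, alongside a synchronicity of 0.87 at the transition state. What of the bonds along the chain? The calculation has a bond order of 1.38 for C9-C8 at the transition state, a bond order of 1.48 for C6-C9 and a bond order of 1.45 for C8-C2. The bond between the trifluoromethyl-bearing carbon and its neighbour carries a bond order of 1.47 for C1-C4.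

Where on the path does the saddle point sit, then? The blind forecast that the transition state would be central does not hold: the transition state is early.

One question remains for you, the height of the climb. You need the convention for energies. Unless something else is named, barriers are counted from the reactant at its lowest located minimum and given in electronic energy with zero-point energy, in the gas phase, at B3LYP-D3(BJ)/def2-TZVP//B3LYP-D3(BJ)/def2-SVP. The step as a whole comes to a reaction energy of -21.6 kcal/mol between the reactant and the product, each at its lowest located minimum, in electronic energy with zero-point energy at B3LYP-D3(BJ)/def2-TZVP//B3LYP-D3(BJ)/def2-SVP in the gas phase. The climb itself comes out as a 26.9 kcal/mol barrier above the reactant at its lowest located minimum, in electronic energy with zero-point energy at B3LYP-D3(BJ)/def2-TZVP//B3LYP-D3(BJ)/def2-SVP in the gas phase. The blind forecast of 23.0 kcal/mol for the barrier in electronic energy with zero-point energy above the reactant at its lowest located minimum at B3LYP-D3(BJ)/def2-TZVP//B3LYP-D3(BJ)/def2-SVP in the gas phase lies 3.9 kcal/mol under the calculated value. For steps of this kind the more reliable ωB97M-V/def2-TZVP puts the reaction energy about 10 kcal/mol lower than B3LYP-D3(BJ)/def2-TZVP does, which would make it about -32 kcal/mol with zero-point energy for this step.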